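I look at the reacting atoms in `CC[S:3][O:7][CH2:4][C:1]#[C:2]C1CC1>>CC[S@:3](=[O:7])[C:2](C1CC1)=[C:1]=[CH2:4]`. On the left, an ethyl group sits on S3, and S3 is bound to O7. O7 holds the methylene carbon C4. C4 stands on the alkyne carbon C1. The other alkyne carbon, C2, carries a cyclopropyl group. On the right, S3 sits on C2 and keeps its ethyl group. C1 now has double bonds on both sides.

I commit to the bond changes. C2-S3 forms. C4-O7 breaks. O7-S3 rises to a double bond. C1-C4 rises to a double bond. C2-C1 drops to a double bond. At the transition state the reacting atoms form a ring of five atoms.

The step drawn here, read from left to right, is a [2,3]-sigmatropic rearrangement of a propargylic sulfenate to an allenyl sulfoxide.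

The forecaster reasoned that large, polarizable sulfur and a weak carbon-oxygen bond should let the step run under mild conditions. It reasoned that six electrons moving in an organized cycle would help. The cyclopropyl group on C2 should trim the barrier slightly through its bent-bond conjugation. The forecaster argued that a strong polar sulfur-oxygen double bond and a carbon-sulfur bond should outweigh the weak single bonds lost. It expected the allene to lie close in energy to the alkyne. The cyclopropyl group should help a bit further by conjugating with the allene. The forecaster concluded that the step should run clearly downhill.

Now I need an energy. The level is ωB97M-V/def2-TZVP//B3LYP-D3(BJ)/def2-SVP in the gas phase, the energies are given in electronic energy and a barrier is counted from the reactant at its lowest located minimum, unless something else is named. I start from the saddle point, with a barrier of 23.7 kcal/mol at ωB97M-V/def2-TZVP//B3LYP-D3(BJ)/def2-SVP in the gas phase, in electronic energy, above the reactant at its lowest located minimum. The blind forecast of 22.0 kcal/mol for the barrier in electronic energy above the reactant at its lowest located minimum at ωB97M-V/def2-TZVP//B3LYP-D3(BJ)/def2-SVP in the gas phase proved 1.7 kcal/mol too low, which counts as a hit.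

I go on through the kinds of energy. With zero-point energy I reach a barrier of 22.1 kcal/mol at ωB97M-V/def2-TZVP//B3LYP-D3(BJ)/def2-SVP in the gas phase, in electronic energy with zero-point energy, above the reactant at its lowest located minimum. Enthalpy is the next stop, and I write down a barrier of 21.8 kcal/mol at ωB97M-V/def2-TZVP//B3LYP-D3(BJ)/def2-SVP in the gas phase, in enthalpy, above the reactant at its lowest located minimum. Free energy comes next, and I take a barrier of 23.8 kcal/mol at ωB97M-V/def2-TZVP//B3LYP-D3(BJ)/def2-SVP in the gas phase, in free energy (harmonic, 1 atm), above the reactant at its lowest located minimum.

The treatment of low modes after Grimme gives each vibration an entropy between that of a harmonic oscillator and that of a free rotor, the softer the vibration the closer to the rotor, while zero-point energy and enthalpy stay harmonic. That treatment brings me to a barrier of 22.8 kcal/mol at ωB97M-V/def2-TZVP//B3LYP-D3(BJ)/def2-SVP in the gas phase, in free energy (low modes after Grimme, 1 atm), above the reactant at its lowest located minimum.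

The standard state is my last switch. I note a barrier of 23.8 kcal/mol at ωB97M-V/def2-TZVP//B3LYP-D3(BJ)/def2-SVP in the gas phase, in free energy (harmonic, 1 M), above the reactant at its lowest located minimum. I also note a barrier of 22.8 kcal/mol at ωB97M-V/def2-TZVP//B3LYP-D3(BJ)/def2-SVP in the gas phase, in free energy (low modes after Grimme, 1 M), above the reactant at its lowest located minimum.

Now I follow the step to its end. I find a reaction energy of -2.2 kcal/mol at ωB97M-V/def2-TZVP//B3LYP-D3(BJ)/def2-SVP in the gas phase, in electronic energy, between the minima at the two ends of the path. I keep a reaction energy of 6.7 kcal/mol at B3LYP-D3(BJ)/def2-SVP in the gas phase, in electronic energy, between the minima at the two ends of the path. I settle on a reaction energy of -1.8 kcal/mol at ωB97M-V/def2-TZVP//B3LYP-D3(BJ)/def2-SVP in the gas phase, in electronic energy, between the reactant and the product, each at its lowest located minimum. The blind forecast of -20.0 kcal/mol for the reaction energy in electronic energy between the reactant and the product, each at its lowest located minimum at ωB97M-V/def2-TZVP//B3LYP-D3(BJ)/def2-SVP in the gas phase proved 18.2 kcal/mol too low.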